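`FC(F)[C:9]#[N+:4][S-:7].CO[C@H](C)[CH:5]=[O:1]`

On the nitrile sulfide a difluoromethyl group sits on C9, the carbon end of the chain C9, N4, S7; on the other partner the aldehyde carbon C5 carries one hydrogen and, next to it, a carbon bearing a methoxy group and a methyl group: `FC(F)[C:9]#[N+:4][S-:7].CO[C@H](C)[CH:5]=[O:1]>>CO[C@H](C)[C@H:5]1[C:9](C(F)F)=[N:4][S:7][O:1]1`.

The step drawn here, read from left to right, is a 1,3-dipolar cycloaddition of a nitrile sulfide to a carbonyl group. This way round is one of two ways in which these two partners could add; calculation alone does not settle which way such partners take in an experiment.

In the nitrile sulfide, C9 is drawn with a triple bond to N4, N4 carries a formal positive charge, and S7, at the other end of the chain, carries a formal negative charge. The second molecule is an aldehyde with a double bond between C5 and O1, and the carbon next to C5 is a stereocentre. Two bonds form, and they link the ends of the chain to the ends of the carbonyl group. C9-C5 forms between the two carbons. S7-O1 forms between sulfur and oxygen. C5-O1 drops to a single bond, and C9-N4 is drawn as a double bond on the product side. The new ring has five atoms: C5, C9, N4, S7 and O1. C5 now bears O1, C9, its hydrogen and the side chain, and it is a new stereocentre. The formal charges on N4 and S7 are gone.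

Both barriers start from the separated molecules; B3LYP-D3(BJ)/def2-SVP is the level of geometries, harmonic frequencies and energies alike; the gases are ideal, 1 atm each, 298.15 K; in this class two molecules meet at the saddle point. Zero-point energy, thermal enthalpy and entropy all change on the way up; the first two changes, and minus the temperature times the third, make the electronic barrier a free energy of activation. This step has an electronic barrier of 5.2 kcal/mol; in free energy it stands at 20.8 kcal/mol: a correction of +15.6 kcal/mol. Taken alone the entropy term amounts to +14.8 kcal/mol; joining two freely moving molecules into one unit at the saddle point trades translation and rotation for vibration. The median of the corrections over 52 counted steps of this class is +13.8 kcal/mol; between +12.3 kcal/mol and +15.1 kcal/mol lie four of five; the step told here lies over that range. An estimate for a further step of the class: its electronic barrier and 13.8 kcal/mol on top, give or take 1.5 kcal/mol; at least four counted steps in five bear that out. Checked on this step itself: 19.0 kcal/mol from the rule, 20.8 kcal/mol from the calculation, a distance of 1.8 kcal/mol, outside the margin.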